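`C[C:7](=[S:3])[O:6][c:1]1ccccc1C(=O)C(F)(F)F`

I start with the atoms that react. C1 is a ring carbon, and it carries O6. The ring carbon next to C1 carries a carbonyl group, and that carbonyl carbon bears a trifluoromethyl group. O6 is joined to C7. C7 bears a methyl group and is doubly bonded to S3. I write the step down: `C[C:7](=[S:3])[O:6][c:1]1ccccc1C(=O)C(F)(F)F>>C[C:7]([S:3][c:1]1ccccc1C(=O)C(F)(F)F)=[O:6]`

The step drawn here, read from left to right, is a 1,3 shift of an aryl group from oxygen to sulfur in O-aryl thiono compounds.

Now I read the bonds off the two sides. C1-S3 forms. C1-O6 breaks. O6-C7 rises to a double bond, and C7-S3 drops to a single bond. The methyl group stays on C7. The carbonyl group on the ring and its trifluoromethyl group are drawn alike on both sides. Four atoms carry the change: C1, O6, C7 and S3.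

I have several questions. How high is the saddle point between these two ends? From where do I count it? What happens to the number on the same geometries at other levels? What happens once a continuum surrounds the molecule? And where does the step lead?

I fix my convention now: the level is ωB97M-V/def2-TZVP//B3LYP-D3(BJ)/def2-SVP in the gas phase, the energies are given in electronic energy and a barrier is counted from the reactant at its lowest located minimum, unless something else is named. For this molecule the calculation finds a barrier of 37.3 kcal/mol above the reactant at its lowest located minimum, in electronic energy at ωB97M-V/def2-TZVP//B3LYP-D3(BJ)/def2-SVP in the gas phase.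

Next comes the zero. One molecule reacts, so no pair of partners enters the count. The path has a minimum at its reactant end, and I treat that as a starting point of its own. From that zero the step has a barrier of 37.3 kcal/mol above the minimum at the reactant end of the path, in electronic energy at ωB97M-V/def2-TZVP//B3LYP-D3(BJ)/def2-SVP in the gas phase.

Now I keep the geometries and swap the level. The barrier in electronic energy above the reactant at its lowest located minimum in the gas phase, always with the saddle point and the minima on both sides as optimised at B3LYP-D3(BJ)/def2-SVP, comes to 36.8 kcal/mol at B3LYP-D3(BJ)/def2-SVP, 37.2 kcal/mol at B3LYP/6-31G(d), 37.0 kcal/mol at B3LYP-D3(BJ)/6-31G(d), 36.0 kcal/mol at PBE0-D3(BJ)/def2-SVP and 37.3 kcal/mol at ωB97M-V/def2-TZVP.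

I take each swap in turn against the level of the geometry. For the first one, from B3LYP-D3(BJ)/def2-SVP to B3LYP/6-31G(d)//B3LYP-D3(BJ)/def2-SVP the barrier, counted from the reactant at its lowest located minimum, moves by 0.4 kcal/mol: the two values count as about the same; both barriers are in electronic energy in the gas phase. I go on to the second, and from B3LYP-D3(BJ)/def2-SVP to B3LYP-D3(BJ)/6-31G(d)//B3LYP-D3(BJ)/def2-SVP the barrier, counted from the reactant at its lowest located minimum, moves by 0.2 kcal/mol: the two values count as about the same; both barriers are in electronic energy in the gas phase. The third swap remains, and from B3LYP-D3(BJ)/def2-SVP to PBE0-D3(BJ)/def2-SVP//B3LYP-D3(BJ)/def2-SVP the barrier, counted from the reactant at its lowest located minimum, moves by 0.8 kcal/mol: the two values count as about the same; both barriers are in electronic energy in the gas phase.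

I add the continuum models last. Two models of one solvent come up. The barrier, counted from the reactant at its lowest located minimum, moves by 0.2 kcal/mol on the way from the gas phase into a conductor-like polarizable continuum model of acetonitrile, at B3LYP-D3(BJ)/def2-SVP, in electronic energy: the two values count as about the same. In the second model, the barrier, counted from the reactant at its lowest located minimum, moves by 0.0 kcal/mol on the way from the gas phase into the SMD (solvation model based on density) continuum model of acetonitrile, at B3LYP-D3(BJ)/def2-SVP, in electronic energy: the two values count as about the same.

The other solvent gets the same two treatments. The barrier, counted from the reactant at its lowest located minimum, moves by 0.2 kcal/mol on the way from the gas phase into a conductor-like polarizable continuum model of toluene, at B3LYP-D3(BJ)/def2-SVP, in electronic energy: the two values count as about the same. In its second model, the barrier, counted from the reactant at its lowest located minimum, moves by 0.1 kcal/mol on the way from the gas phase into the SMD (solvation model based on density) continuum model of toluene, at B3LYP-D3(BJ)/def2-SVP, in electronic energy: the two values count as about the same.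

That leaves the end of the path, with S3 on C1 and O6 on C7 alone.

The step has a -9.1 kcal/mol reaction energy between the minima at the two ends of the path, in electronic energy at B3LYP-D3(BJ)/def2-SVP in the gas phase.

It also has a -10.2 kcal/mol reaction energy between the minima at the two ends of the path, in electronic energy at ωB97M-V/def2-TZVP//B3LYP-D3(BJ)/def2-SVP in the gas phase.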